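What does replacing the trifluoromethyl group in the dipole `[CH2:8]=[N+:2](C)[N-:9]C(=O)C(F)(F)F` by the methoxy group of `C=[N+](C)[N-]C(=O)OC` do to its cycloaddition with bromoacetylene, `[CH:1]#[C:5]Br`?

In both dipoles N2 carries a methyl group and the methylene carbon C8, and N9 carries the acyl group. The varied group stands on the carbonyl carbon of that acyl group: trifluoromethyl in one member, methoxy in the other. It therefore sits on no reacting atom. The carbonyl carbon that holds it is attached to N9, an atom that gains a bond. In the alkyne, C5 bears the bromine and C1 the hydrogen. Two bonds form, C8-C5 and N9-C1, while C8-N2 drops to a single bond and C1-C5 drops from a triple to a double bond.

The forecaster argued that the alkyne would act as the acceptor and the dipole as the donor. It reasoned that a more electron-rich dipole should react faster. The forecaster reasoned that the three fluorines would pull the negative charge of N9 into the carbonyl, and that this would leave a stabilised dipole with a weaker nucleophile at N9. It expected the oxygen of the methoxy group to feed electrons back into the carbonyl and to leave N9 more nucleophilic. It concluded that the methoxy member should have the lower barrier, and it guessed a figure for the gap.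

Unless something else is named, an energy here is an electronic energy at ωB97M-V/def2-TZVP on geometries from B3LYP-D3(BJ)/def2-SVP in the gas phase, and a barrier is counted from the separated molecules. On the direction of the effect, the blind forecast that the methoxy member would have the lower barrier holds: the barrier in electronic energy above the separated molecules at ωB97M-V/def2-TZVP//B3LYP-D3(BJ)/def2-SVP in the gas phase for the trifluoromethyl member, 12.4 kcal/mol, is higher than that for the methoxy member, 5.9 kcal/mol. The barrier in electronic energy above the separated molecules at ωB97M-V/def2-TZVP//B3LYP-D3(BJ)/def2-SVP in the gas phase of the trifluoromethyl member lies 6.5 kcal/mol above that of the methoxy member. The blind forecast of 2.5 kcal/mol for the gap by which the methoxy member would lie below the other, both barriers taken in electronic energy above the separated molecules at ωB97M-V/def2-TZVP//B3LYP-D3(BJ)/def2-SVP in the gas phase, came out 4.0 kcal/mol too small.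

Now to the two transition states, taking the bonds in turn from the changed group outward. Charges are IAO charges and bond orders are Wiberg bond orders in the IAO basis, at B3LYP-D3(BJ)/def2-SVP. The transition state is early in both members. The bond to ask about now is N9-C1, on the atom that holds the acyl group, and with it the charges on the reacting atoms. The two members are about the same in the share of its change in bond order that N9-C1 has made, the charge on N9, the charge on C5 and the charge on C1, all at the transition state.

The other new bond, C8-C5, lies at the methylene end of the dipole. At that end, C8-C5 has covered 29% of the way to its product bond order at the transition state of the trifluoromethyl member, and C8-C5 has covered 24% of the way to its product bond order at the transition state of the methoxy member. The two new bonds of the methoxy member can then be set side by side: at the transition state of the methoxy member, C8-C5 and N9-C1 are about equally far along. The methylene carbon itself remains to be read. The charge on C8 at the transition state of the trifluoromethyl member, -0.13 e, is more positive than that at the transition state of the methoxy member, -0.16 e.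

The step ends in the ring products `CN1CC(Br)=CN1C(=O)C(F)(F)F` and `COC(=O)N1C=C(Br)CN1C`, and for these the reaction energy in electronic energy between the separate, relaxed molecules of the two sides at ωB97M-V/def2-TZVP//B3LYP-D3(BJ)/def2-SVP in the gas phase for the trifluoromethyl member, -64.1 kcal/mol, is higher than that for the methoxy member, -71.9 kcal/mol.

Finally, the barrier in electronic energy above the separated molecules at B3LYP-D3(BJ)/def2-SVP in the gas phase for the trifluoromethyl member, 6.4 kcal/mol, is higher than that for the methoxy member, 1.0 kcal/mol.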